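On the left of `ClC(Cl)(Cl)[C:3]([O:6][C@H:9](c1cccnc1)[CH:7]=[CH2:4])=[NH:5]>>ClC(Cl)(Cl)[C:3](=[O:6])[NH:5][CH2:4]/[CH:7]=[CH:9]/c1cccnc1`, C3 carries a trichloromethyl group and two heteroatoms, N5 by a double bond and O6 by a single bond. N5 bears one hydrogen. On the other side of O6 stands C9, a stereocentre as drawn, which bears one hydrogen, C7 and a pyridine ring joined through a carbon one atom removed from the ring nitrogen. C7 bears one hydrogen and is double-bonded to C4, a methylene end.

The step drawn here, read from left to right, is a [3,3]-sigmatropic rearrangement of an allylic imidate to an amide (the Overman type).

The reactant is an imidate in which O6 links C3 to the allyl chain C9, C7, C4. The product is an amide of trichloroacetic acid whose nitrogen, N5, bears that same chain, now attached through C4. N5-C4 forms as a new bond between the imine nitrogen and the methylene end. O6-C9 breaks, which leaves O6 on C3 as the carbonyl oxygen. C3-O6 rises to a double bond, and N5-C3 drops to a single bond. C9-C7 rises to a double bond, and C7-C4 drops to a single bond. The new alkene is drawn trans, with the pyridine ring on C9 and C4 on C7 across it. C9, now an alkene carbon, is no stereocentre in the product. At the saddle point the reacting atoms form a ring of six atoms, in a chair.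

A barrier is counted from the reactant at its lowest located minimum; every barrier here is an electronic energy at B3LYP-D3(BJ)/def2-SVP; the geometries are those optimised in the gas phase, and a solvent model enters by single-point energies on them. The barrier of this step is 25.7 kcal/mol in the gas phase, 24.2 kcal/mol in a conductor-like polarizable continuum model of toluene, a shift of -1.5 kcal/mol with the change of medium. Looking at all 395 counted steps of this class, eight of ten shifts lie from -1.7 kcal/mol to -0.2 kcal/mol, around a median of -1.0 kcal/mol; this step belongs to those counted and lies within that span. Turning to a further step of this class, the class's rule gives that step's barrier in the conductor-like model of toluene as the one in the gas phase less 1.0 kcal/mol, the margin being 0.8 kcal/mol, the span's greatest distance from the median; the margin tells how well the one medium's barrier can stand in for the other's, nothing on the continuum model's accuracy; more than half of the median shift is margin here (0.8 kcal/mol of 1.0 kcal/mol): the direction carries to a further step, the size much less so. Taking this step as the case, 25.7 kcal/mol less 1.0 kcal/mol is 24.7 kcal/mol, beside 24.2 kcal/mol computed in the conductor-like model of toluene, a distance of 0.5 kcal/mol, inside the margin; without the 1.0 kcal/mol of the rule the gap is 1.5 kcal/mol. On the same geometries the more reliable ωB97M-V/def2-TZVP gives this step a gas-phase barrier of 33.0 kcal/mol.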